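`[CH:5]#[N+:7][O-:4].CC(C)C(=O)[CH:1]=[CH2:6]`

The atoms at which this cycloaddition takes place form a ring of five at the transition state: O4, N7 and C5 from `[CH:5]#[N+:7][O-:4]`, and C6 and C1 from `CC(C)C(=O)[CH:1]=[CH2:6]`. In the three-atom partner O4 carries the formal negative charge, N7 the positive one, and C5 is the terminal carbon with its hydrogen. In the enone C6 is the unsubstituted methylene end of the alkene, while C1 bears the carbonyl group, which in turn carries an isopropyl group. The transition state has the enone in its s-cis shape.

The product `CC(C)C(=O)[C@H:1]1[O:4][N:7]=[CH:5][CH2:6]1` shows what must happen. C5-C6 forms and O4-C1 forms, and these two new bonds close the heterocycle. C5-N7 is drawn as a triple bond in the reactant and as a double bond in the product. C6-C1 drops to a single bond. O4 ends up attached to the carbon that bears the acyl group, and C5 to the methylene carbon.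

The drawn structures leave several things open. Do the two new bonds change together or one after the other? Where on the path does the transition state lie? How high is the barrier? These are taken in turn while the path is followed from the reactant end to the product end.

Two conventions are needed. On energies, unless something else is named, an energy here is an electronic energy at B3LYP-D3(BJ)/def2-SVP in the gas phase, and a barrier is counted from the complex of the two partners. On bonding, bond orders are Wiberg bond orders in the IAO basis.

Near the reactant end, what there is to look at is the pair of distances across which the ring closes, one at the methylene carbon and one at the substituted carbon. In the calculation, 4% into the stretch of the path in which the bonds change, the electronic energy at B3LYP-D3(BJ)/def2-SVP in the gas phase stands at 7.0 kcal/mol above the complex of the two partners; C5-C6 is 2.54 Å long (bond order 0.08), O4-C1 is 2.65 Å long (0.05).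

The next matter is the top of the profile. For its location, the transition state lies at 28% of the stretch of the path in which the bonds change. The computed path has a barrier of 11.6 kcal/mol in electronic energy above the complex of the two partners at B3LYP-D3(BJ)/def2-SVP in the gas phase. A single-point evaluation on the same geometries yields a barrier of 15.2 kcal/mol in electronic energy above the complex of the two partners at ωB97M-V/def2-TZVP//B3LYP-D3(BJ)/def2-SVP in the gas phase.

Beyond the summit the same two contacts deserve a second look, now with attention to the bond order that each carries. Close to the middle, 49% into the stretch of the path in which the bonds change, the electronic energy at B3LYP-D3(BJ)/def2-SVP in the gas phase stands at 3.9 kcal/mol above the complex of the two partners; C5-C6 is 1.82 Å long (bond order 0.70), O4-C1 is 2.32 Å long (0.36).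

What remains is the question of sequence, for which the whole course of the two bond orders is the relevant quantity, and not any single point. On the carbon-carbon side, C5-C6 is half changed at 38% of the stretch of the path in which the bonds change. On the carbon-oxygen side, O4-C1 is half changed at 60% of that stretch. As for the form of the profile, the path has a single stage. The verdict of the calculation on the sequence is that along the path C5-C6 changes before O4-C1.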